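What could the forecaster see, and what not? It saw the structures, the bonds that change and what was asked; it saw no number of the calculation. The step as drawn is `[Cl:8][c:4]1c2c(nc(c1Cc1ccc(cc1)-n1cccn1)OC)ccc(c2)[C@](c1ccc(Cl)cc1)(N)c1cncn1C.c1[n-:5]ncc1>>c1ncc([C@](N)(c2ccc(Cl)cc2)c2ccc3nc(c([c:4](c3c2)-[n:5]2nccc2)Cc2ccc(cc2)-n2nccc2)OC)n1C.[Cl-:8]`. The drawing shows an attack of an anionic nucleophile on an aromatic carbon that bears a halogen. In the substrate C4 carries Cl8. N5 is the charged nitrogen of the pyrazolide. The bond C4-N5 forms and the bond C4-Cl8 breaks.

What can be argued from that alone? The forecaster judged the activation of the ring to be moderate. It reasoned that the methoxy group would donate electrons into the ring. It expected the benzyl group and the peri hydrogen to force the incoming ring to twist, and that twist should raise the barrier. The forecaster pictured pyrazolide as a fairly weak nucleophile and chloride as a good leaving group. It reasoned that the anion would be bound tightly to the amino group and to acidic hydrogens elsewhere in the substrate. That binding would have to be partly given up to reach C4. The forecaster concluded that the barrier should be substantial even for a step that would release energy overall. It expected C4-N5 at the transition state to be longer than in the product but clearly developed. It expected C4-Cl8 to be clearly stretched, since the ring would take up charge only partially.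

What has to be known to test this? An energy comes before anything else, and it needs a stated basis. Values are gas-phase electronic energy, counted from the complex of both partners. The neural network potential OrbMol v2 gave coordinates and energies.

How high is the step? The calculation arrives at a barrier of 11.7 kcal/mol. The blind forecast of 20.0 kcal/mol for the barrier turned out 8.3 kcal/mol too high. And the two sides of the step? Next comes a reaction energy of -23.6 kcal/mol from the first minimum to the last, where the products lie together as one complex. The barrier starts from one arrangement and conformer of the partners, and a lower one is not ruled out.

What bonding is present at the saddle point? That question needs a definition. The charges and the Wiberg bond orders come from GFN2-xTB. The computed structure has a bond order of 0.41 for C4-N5 at the transition state and a bond order of 0.92 for C4-Cl8.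

Bond orders leave the distances open, so those come next, one bond at a time. The product has C4-N5 at 1.43 Å at the path's end. The saddle point shows C4-N5 at 1.95 Å at the saddle point. The forecast of 1.85 Å for C4-N5 came out 0.10 Å too short. What of the bond to chlorine? The reactant has C4-Cl8 of length 1.74 Å at the reactant end. The saddle point shows C4-Cl8 measuring 1.78 Å in the transition structure. The forecast of 2.00 Å for C4-Cl8 turned out 0.22 Å too long. The potential aims to copy ωB97M-V in def2-TZVPD. A correction fitted to DFT on like steps lowered the energy of the saddle point by three tenths of a kcal/mol.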